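Which bonds have to be made and broken in `C[C@:5]1([CH:9]=O)[CH:6]=[CH:7][CH:4]=[C:3]1Oc1ccccc1>>C[C:5]1=[C:3](Oc2ccccc2)[CH:4]=[CH:7][C@@H:6]1[CH:9]=O`?

The bond to make is C9-C6, and the bond to break is C9-C5. The step drawn here, read from left to right, is a [1,5]-sigmatropic shift of an acyl group around a cyclopentadiene ring.

Take the reactant ring atom by atom. It has five carbons, C5, C6, C7, C4 and C3, and the bond from C3 to C5 closes it. C5 is the one ring atom with four single bonds. It bears a methyl group and the formyl group, whose carbon is C9, and as drawn it is a stereocentre. C6 and C7 share a double bond, C7-C4 is a single bond, and C4 and C3 share the second double bond of the ring. C6, C7 and C4 each bear one hydrogen. C3 bears the phenoxy group, an oxygen joined to an unsubstituted benzene ring.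

C5 has two neighbours in the ring, C6 and C3. The one that receives C9 is C6, the neighbour that bears a hydrogen. Four ring bonds change their order in the same step. C5-C3 rises to a double bond, and C7-C4 rises to a double bond. C6-C7 drops to a single bond, and C4-C3 drops to a single bond.

The product has a five-membered ring too, and what is new in it is C6, now the saturated ring atom and the stereocentre, bearing one hydrogen and the formyl group. C5, with its methyl group, and C3, with its phenoxy group, are now the two ends of a ring double bond. Reactant and product contain the same atoms, so the two are isomers, and neither carries a formal charge.

Both barriers count from the reactant at its lowest located minimum, at B3LYP-D3(BJ)/def2-SVP in the gas phase, with geometries and harmonic frequencies of that level; in this class one molecule passes through the saddle point. Zero-point energy is what a molecule's vibrations keep at absolute zero; a barrier takes in its change from starting point to saddle point. This reaction's barrier: 14.7 kcal/mol in electronic energy, 13.9 kcal/mol with zero-point energy; the correction is -0.8 kcal/mol. 145 reactions of the class are counted: their median correction is -1.0 kcal/mol, and four of five run from -1.5 kcal/mol to -0.8 kcal/mol. Among these reactions a correction of -1.0 kcal/mol brought the electronic barrier to the one with zero-point energy, within a margin of 0.5 kcal/mol, in at least four cases in five. Here: 13.7 kcal/mol with the median correction, 13.9 kcal/mol by the calculation: 0.2 kcal/mol apart, inside the margin.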